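`C[C:9](C)=[N:1]/[CH:3]=[C:5](\C)O`

Which bonds among C5, C9, C3 and N1 have to be made and which broken in `C[C:9](C)=[N:1]/[CH:3]=[C:5](\C)O>>C[C:9]1(C)[N:1]=[CH:3][C:5]1(C)O`, and where does the barrier of this step stand among the steps of its class? The steps of one class all share one pattern of changing bonds between the same elements; in this step a carbon-carbon bond forms, a carbon-nitrogen single bond becomes a double bond, a carbon-carbon double bond becomes a single bond and a carbon-nitrogen double bond becomes a single bond; the members are steps that start from one molecule, taken from a public data set and computed anew. In the steps of one class the same bonds change and the same ones share an atom; the members have at most 10 non-hydrogen atoms. The reactant is an open-chain azadiene: the imine double bond C9-N1 is joined through the single bond C3-N1 to the enol double bond C5-C3. C9, at one end of this chain, bears two methyl groups; N1 bears no hydrogen; C3 bears one hydrogen; C5, at the other end, bears a methyl group and a hydroxyl group. The new bond C5-C9 forms between the two ends of the chain. The step breaks no bond outright. In the same step C5-C3 drops to a single bond, C3-N1 rises to a double bond and C9-N1 drops to a single bond. At the saddle point the reacting atoms form a ring of four atoms. The product is a four-membered ring with one nitrogen; new in it are an imine carbon, C3, still bearing its hydrogen, a saturated C9 with its two methyl groups, and a tertiary alcohol carbon, C5, in place of the enol carbon. Counted from the minimum at the reactant end of the path: electronic energies, gas phase, geometries from B3LYP-D3(BJ)/def2-SVP throughout. This step's barrier is 42.7 kcal/mol at B3LYP/def2-SVP and 41.6 kcal/mol at B3LYP-D3(BJ)/def2-SVP: it moves by -1.1 kcal/mol. Over 289 steps of the class, computed alike, that change has a median of -0.3 kcal/mol; its middle eight tenths run from -0.8 kcal/mol to +0.1 kcal/mol: this step lies under the lower end of that span. The class's median move is small, -0.3 kcal/mol, so it is the allowance that counts; for a next step computed alike expect the barrier at B3LYP-D3(BJ)/def2-SVP within 0.5 kcal/mol of its barrier at B3LYP/def2-SVP plus the class's median: eight of ten or more of the counted steps lay inside. If nothing is added, this step's barrier at B3LYP/def2-SVP is 1.1 kcal/mol off the one at B3LYP-D3(BJ)/def2-SVP; the sum with the median, 42.4 kcal/mol, is 0.8 kcal/mol off, outside the allowance. The 289 steps counted include this step.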